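The bonds to be made and broken in `COC[C:4](/[CH:8]=[N:5]/C)=[C:9](C)[CH3:7]>>COC/[C:4](=[CH:8]/[NH:5]C)[C:9](C)=[CH2:7]` are H7-N5, which forms, and H7-C7, which breaks. As drawn, from left to right, this step is a [1,5] sigmatropic shift of hydrogen from a methyl group, cis to the imine carbon and facing the lone pair of nitrogen, to the nitrogen of a 1-azadiene, giving a dienamine. The reactant, `C/[N:5]=[CH:8]/[C:4](COC)=[C:9](C)[CH3:7]`, is an open-chain molecule with two double bonds, the imine bond C8-N5 and the carbon-carbon bond C9-C4, linked through the single bond C4-C8. Read along the chain, the reacting atoms run N5, C8, C4, C9, C7. N5 bears a methyl group and a lone pair, and C8 bears one hydrogen. C4 carries a methoxymethyl group. C9 carries two methyl groups: the one labelled C7, with its three hydrogens, among them H7, and a second one without a label. No atom in the reactant has a formal charge, and the same is true of the product. The framework between C7 and N5 changes as drawn: C7-C9 rises to a double bond, C4-C8 rises to a double bond, C9-C4 drops to a single bond and C8-N5 drops to a single bond. In the product, `[CH2:7]=[C:9](C)/[C:4](=[CH:8]\[NH:5]C)COC`, N5 bears the former H7 besides its methyl group, and C7 is a methylene end with two hydrogens. B3LYP-D3(BJ)/def2-SVP for energies, geometries and harmonic frequencies alike, an ideal gas at 298.15 K and 1 atm; in this class one molecule passes through the saddle point, and barriers count from the reactant at its lowest located minimum. From electronic to Gibbs free energy a barrier adds three changes: zero-point energy, thermal enthalpy, and entropy times minus the temperature. This step's correction, -1.5 kcal/mol, is the barrier in free energy, 23.7 kcal/mol, less the electronic barrier, 25.2 kcal/mol. With 193 of the class's steps counted the median correction is -1.8 kcal/mol; four in five range from -2.2 kcal/mol to -1.2 kcal/mol; the step told here lies inside that range. A margin of 0.6 kcal/mol around the electronic barrier less 1.8 kcal/mol took in at least four in five of these steps: keep it for a further step. What the median correction gives here, 23.4 kcal/mol, misses the computed 23.7 kcal/mol by 0.3 kcal/mol: inside the margin.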